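The first thought on seeing these structures is of a ring closing: `C[N+:1](=[CH2:6])[CH2-:7].COC(OC)[C:5]#[C:4]C>>COC(OC)[C:5]1=[C:4](C)[CH2:6][N:1](C)[CH2:7]1`.

The step drawn here, read from left to right, is a 1,3-dipolar cycloaddition of an azomethine ylide to an alkyne.

Partner A is `[CH2:6]=[N+:1]([CH2-:7])C`, which bears N1, C6 and C7, and partner B is `C[C:4]#[C:5]C(OC)OC`, which bears C4 and C5. In partner A, N1 carries a methyl group and stands between the two carbon ends C6 and C7. In partner B, C4 carries a methyl group and C5 carries the dimethyl acetal group. Two new bonds form, C6-C4 and C7-C5, and they close a five-membered ring around N1. C4-C5 is drawn triple in partner B and double in the product, and C6-N1 is drawn double in partner A and single in the product.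

How high should the climb be? The forecaster judged partner A to be a very reactive dipole. It expected that such a dipole should need little activation, even from an alkyne carrying no strong activating group.

Where on the path should the transition state lie? The forecaster reasoned that weak pi bonds would give way to two strong sigma bonds in a strongly exothermic change. It concluded that the transition state should come early, with long forming bonds.

Should the two forming bonds differ? The forecaster thought the two ends of partner A equivalent, and it looked to the alkyne for any difference. It reasoned that the acetal group should withdraw electrons through its two oxygens, and, probably mistakenly, that C5 should be the somewhat more electrophilic end; such a group usually makes the far carbon, here C4, the more electrophilic one. From its premise about C5, it expected C7-C5 to be slightly shorter than C6-C4 at the transition state.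

Now the energies. The setting, unless another is named: enthalpy, ωB97M-V/def2-TZVP//B3LYP-D3(BJ)/def2-SVP, the gas phase, with a barrier measured from the complex of the two partners. For the climb, the calculation gives a barrier of 5.0 kcal/mol at ωB97M-V/def2-TZVP//B3LYP-D3(BJ)/def2-SVP in the gas phase, in enthalpy, above the complex of the two partners. The blind forecast of 9.0 kcal/mol for the barrier in enthalpy above the complex of the two partners at ωB97M-V/def2-TZVP//B3LYP-D3(BJ)/def2-SVP in the gas phase turned out 4.0 kcal/mol too high. The step as a whole comes to a reaction energy of -80.0 kcal/mol at ωB97M-V/def2-TZVP//B3LYP-D3(BJ)/def2-SVP in the gas phase, in enthalpy, between the minima at the two ends of the path.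

What does it cost to bring the partners into shape? Partner A needs 4.2 kcal/mol of electronic energy to distort partner A into its transition-state shape at B3LYP-D3(BJ)/def2-SVP in the gas phase. Partner B needs 5.2 kcal/mol of electronic energy to distort partner B into its transition-state shape at B3LYP-D3(BJ)/def2-SVP in the gas phase. Against these stands an electronic interaction energy of -14.9 kcal/mol between the two distorted partners at the transition state at B3LYP-D3(BJ)/def2-SVP in the gas phase.

Which pairing of frontier orbitals lies closer? The gap from the HOMO of partner A to the LUMO of partner B at B3LYP-D3(BJ)/def2-SVP, 5.1 eV, is smaller than the gap from the HOMO of partner B to the LUMO of partner A at B3LYP-D3(BJ)/def2-SVP, 7.1 eV.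

How long are the forming bonds at the saddle point? The optimised structure has a C6-C4 distance of 2.53 Å at the transition state. The forecast of 2.32 Å for C6-C4 turned out 0.21 Å too short. The second new bond shows a C7-C5 distance of 2.50 Å. The forecast of 2.24 Å for C7-C5 turned out 0.26 Å too short. The finished ring has a C6-C4 distance of 1.51 Å at the product end of the path and a C7-C5 distance of 1.51 Å.

Now the look of the transition state. The charges are IAO charges and the bond orders are of Wiberg's kind, in the IAO basis, at B3LYP-D3(BJ)/def2-SVP. How far have the bonds come? The new contacts carry a bond order of 0.19 for C6-C4 at the transition state and a bond order of 0.19 for C7-C5. Within the partners stand a bond order of 1.35 for C6-N1, a bond order of 1.37 for N1-C7 and a bond order of 2.58 for C4-C5. The path has a single stage, and along the path C6-C4 and C7-C5 change together. At the transition state, C6-C4 and C7-C5 are about equally far along. On average the two forming bonds stand at 18% of their change in bond order at the transition state. The blind forecast that the transition state would be early holds: the transition state is early.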